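`C[C:5](Cl)=[C:4]=O.COC(C)=[C:7]=[O:1]`

Which bonds have to be made here, and which undone? Read C5-C7 and C4-O1 as the two to make, and the pi bonds of C5-C4 and C7-O1 as the two to undo, in the reaction as drawn: `C[C:5](Cl)=[C:4]=O.COC(C)=[C:7]=[O:1]>>CO/C(C)=[C:7]1/[C@:5](C)(Cl)[C:4](=O)[O:1]1`. The step drawn here, read from left to right, is a [2+2] cycloaddition of two ketenes to a 4-alkylidene beta-lactone (the diketene type).

Start with the left-hand molecule. What is it? A ketene whose terminal carbon, C5, bears a methyl group and a chlorine atom. C5 is double-bonded to C4, and C4 carries the ketene oxygen. Now look at its partner, which is also a ketene. Its central carbon is C7, double-bonded to O1 on one side and, on the other, to an unlabelled carbon bearing a methyl group and a methoxy group.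

Which atoms meet? C5 of the chlorine-bearing ketene meets C7 of the methoxy-bearing ketene, and the new bond C5-C7 forms. O1 meets C4, and the new bond C4-O1 forms. You can see the price in the drawn double bonds: C5-C4 drops to a single bond, and C7-O1 drops to a single bond.

What do you get? A four-membered ring of three carbons and one oxygen, closed through C5, C4, O1 and C7. C5 now bears four different groups: methyl, chlorine, C4 and C7. C4 keeps its oxygen as a carbonyl group beside the ring oxygen O1. C7 keeps its double bond to the carbon with the methyl and methoxy groups, and that double bond now lies outside the ring.

On geometries from B3LYP-D3(BJ)/def2-SVP throughout: electronic energies in the gas phase, with barriers from the separated molecules. This step's barrier is 19.8 kcal/mol at B3LYP/def2-SVP and 12.7 kcal/mol at B3LYP-D3(BJ)/def2-SVP: it moves by -7.1 kcal/mol. In its class, 266 steps computed alike, the same change comes to -6.1 kcal/mol in the median and to between -7.6 kcal/mol and -4.8 kcal/mol in eight of ten: this step lies inside that span. The barrier at B3LYP/def2-SVP with the class's median added came within 1.5 kcal/mol of the barrier at B3LYP-D3(BJ)/def2-SVP in eight of ten or more of these steps: allow for as much on a next step of the class. For this step too the sum came within the allowance: 13.7 kcal/mol, 1.0 kcal/mol from its barrier at B3LYP-D3(BJ)/def2-SVP.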